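Bonds to make and break in `C[C:1](C)=[CH:2]Br.C1CC1[C:6](=[O:7])[O:3][OH:5]>>C[C:1]1(C)[C@@H:2](Br)[O:5]1.C1CC1[C:6]([OH:7])=[O:3]`: C1-O5, C2-O5 and H5-O7 form, O5-H5 and O5-O3 break. As drawn, from left to right, this step is an epoxidation of an alkene by a peracid (the Prilezhaev reaction).

Reading the left side: C1 carries two methyl groups, C2 carries the bromine and one hydrogen, and a double bond joins the two carbons. O5 is the end oxygen of the peroxide unit and holds H5. O3 links O5 to C6, which also bears O7 and the cyclopropyl ring. Reading the right side: O5 now sits on both C1 and C2 in a three-membered ring, with the bromine on C2. The former H5 sits on O7, and the second product is the carboxylic acid. C1-C2 drops to a single bond. O3-C6 rises to a double bond, and C6-O7 drops to a single bond. The cyclopropyl ring is untouched as drawn.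

Where the structures come from: the saddle point and the minima on both sides were optimised at B3LYP-D3(BJ)/def2-SVP in gas phase, and every other level in these notes is a single point on those structures. What does a change of level do to the barrier of this one saddle point? How high is the barrier at each level? And what is the reaction energy at those same levels?

Convention for these notes: unless something else is named, barriers are counted from the separated molecules and given in electronic energy, in the gas phase, at B3LYP-D3(BJ)/def2-SVP.

Shifts come ahead of the values, each counted from the geometry's own level. With the basis set unchanged, from B3LYP-D3(BJ)/def2-SVP to B3LYP/def2-SVP//B3LYP-D3(BJ)/def2-SVP the barrier, counted from the separated molecules, rises by 5.0 kcal/mol; both barriers are in electronic energy in the gas phase. Keeping that basis set again, from B3LYP-D3(BJ)/def2-SVP to ωB97X-D/def2-SVP//B3LYP-D3(BJ)/def2-SVP the barrier, counted from the separated molecules, rises by 10.4 kcal/mol; both barriers are in electronic energy in the gas phase. A change of basis set is the remaining move: from B3LYP-D3(BJ)/def2-SVP to B3LYP-D3(BJ)/def2-TZVP//B3LYP-D3(BJ)/def2-SVP the barrier, counted from the separated molecules, rises by 2.1 kcal/mol; both barriers are in electronic energy in the gas phase.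

Now the values in that same order. The starting entry is a barrier of 12.6 kcal/mol above the separated molecules, in electronic energy at B3LYP-D3(BJ)/def2-SVP in the gas phase. The first single point carries a barrier of 17.6 kcal/mol above the separated molecules, in electronic energy at B3LYP/def2-SVP//B3LYP-D3(BJ)/def2-SVP in the gas phase. The second has a barrier of 23.0 kcal/mol above the separated molecules, in electronic energy at ωB97X-D/def2-SVP//B3LYP-D3(BJ)/def2-SVP in the gas phase. The third has a barrier of 14.7 kcal/mol above the separated molecules, in electronic energy at B3LYP-D3(BJ)/def2-TZVP//B3LYP-D3(BJ)/def2-SVP in the gas phase.

Now the reaction energies, for the same levels in the same order. The starting entry is a reaction energy of -50.3 kcal/mol between the separate, relaxed molecules of the two sides, in electronic energy at B3LYP-D3(BJ)/def2-SVP in the gas phase. The first single point carries a reaction energy of -50.3 kcal/mol between the separate, relaxed molecules of the two sides, in electronic energy at B3LYP/def2-SVP//B3LYP-D3(BJ)/def2-SVP in the gas phase. The second has a reaction energy of -55.6 kcal/mol between the separate, relaxed molecules of the two sides, in electronic energy at ωB97X-D/def2-SVP//B3LYP-D3(BJ)/def2-SVP in the gas phase. The third has a reaction energy of -47.7 kcal/mol between the separate, relaxed molecules of the two sides, in electronic energy at B3LYP-D3(BJ)/def2-TZVP//B3LYP-D3(BJ)/def2-SVP in the gas phase.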